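`Cc1ccc([C:1]([O:6][CH2:3][C:9]#[CH:4])=[CH2:7])cc1`

Let us begin with what the drawing gives us. C1 carries a benzene ring with a methyl group at the para position, the oxygen O6, and a double bond to the methylene end C7. O6 is joined to the methylene carbon C3, and C3 is joined to C9, the inner carbon of a terminal alkyne whose outer carbon is C4. Here is the step as we draw it: `Cc1ccc([C:1]([O:6][CH2:3][C:9]#[CH:4])=[CH2:7])cc1>>Cc1ccc([C:1](=[O:6])[CH2:7][CH:4]=[C:9]=[CH2:3])cc1`. The step drawn here, read from left to right, is a propargyl Claisen-type [3,3]-sigmatropic rearrangement to an allene.

Reading across the arrow, we see that C7-C4 forms and O6-C3 breaks. C1-O6 rises to a double bond, C3-C9 rises to a double bond, C4-C9 drops from a triple to a double bond, and C7-C1 drops to a single bond. On the right, C4, C9 and C3 make an allene, and C1 is a ketone carbon. At the transition state the reacting atoms form a ring of six atoms: C7, C1, O6, C3, C9 and C4.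

What should we make of this from the structures alone? The forecaster reasoned that the two bond changes were coupled through a cyclic flow of electrons, so the path should run in one stage. The forecaster thought the aryl group on C1 and the oxygen O6 would ease the climb a little. The linear alkyne would cost a bit in return, and the barrier should land slightly below that of a plain aliphatic shift. The forecaster reasoned that the oxygen lone pairs and the aryl group would stabilise a partly broken six-membered array, so O6-C3 should change before C7-C4. The forecaster judged that the large driving force should keep the transition state from being late. The transition state was expected to be central overall, with C7-C4 lagging.

Now we turn to the calculation. The level is B3LYP-D3(BJ)/def2-SVP in the gas phase and the energies are given in electronic energy, unless something else is named; a barrier is counted from the minimum at the reactant end of the path. Bond orders are Wiberg bond orders in the IAO basis.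

We put our eyes on C7-C4 and O6-C3. 2% into the stretch of the path in which the bonds change, the electronic energy at B3LYP-D3(BJ)/def2-SVP in the gas phase stands at 13.0 kcal/mol above the minimum at the reactant end of the path; C7-C4 is 2.62 Å long (bond order 0.06), O6-C3 is 1.47 Å long (0.89).

Where does the transition state lie? The transition state lies at 39% of the stretch of the path in which the bonds change. How do we class that position? The blind forecast that the transition state would be central does not hold: the two forming and breaking bonds have made 34% of their change in bond order at the transition state, on average: by that measure (under 40% early, over 60% late) it is early; where it lies on the way, in per cent of the stretch, is another measure.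

For the height of the climb the calculation offers a barrier in electronic energy above the minimum at the reactant end of the path at ωB97M-V/def2-TZVP//B3LYP-D3(BJ)/def2-SVP in the gas phase that comes to 27.3 kcal/mol. Beside it stands a barrier in electronic energy above the minimum at the reactant end of the path at B3LYP-D3(BJ)/def2-SVP in the gas phase that comes to 22.0 kcal/mol. The blind forecast of 29.0 kcal/mol for the barrier in electronic energy above the minimum at the reactant end of the path at B3LYP-D3(BJ)/def2-SVP in the gas phase was 7.0 kcal/mol too high.

Do C7-C4 and O6-C3 change together or one after the other? C7-C4 is half changed at 43% of the stretch of the path in which the bonds change, and O6-C3 is half changed at 54% of that stretch. The blind forecast that O6-C3 would change before C7-C4 along the path has the numbers leaning against it: they put C7-C4 ahead, though not by enough on every measure for a firm call. The forecast that the path would run in one stage holds: the path has a single stage.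

We read C7-C4 and O6-C3 once more. 96% into the stretch of the path in which the bonds change, the electronic energy at B3LYP-D3(BJ)/def2-SVP in the gas phase stands at 10.5 kcal/mol below the minimum at the reactant end of the path; C7-C4 is 1.56 Å long (bond order 0.94), O6-C3 is 2.31 Å long (0.05). At 96% of that stretch the path is not yet at its end: the energy there lies 19.5 kcal/mol above the minimum at the product end of the path. The calculation gives a -30.0 kcal/mol reaction energy in electronic energy between the minima at the two ends of the path at B3LYP-D3(BJ)/def2-SVP in the gas phase.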